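The first reaction is `C#C[c:1]1o[n:8][c:4](C)[cH:3]1>>C#C[C:1]12O[N:8]1[C:4](C)=[CH:3]2`, and the second reaction is `Oc1[nH][cH:7][cH:10][c:2]1[NH2:6]>>OC1=[C:2]([NH-:6])[CH2:10][CH+:7]N1`. Which barrier stands higher, the one for the ethynyl isoxazole closing up into a bicycle or the one for the aminopyrrole passing a hydrogen from its amino nitrogen to a ring carbon, and does that order last all the way from electronic energy to free energy, or do the two end up close together?

Start with the first drawing and read it like any substrate. The molecule is an isoxazole: a five-membered ring made of three carbons, a nitrogen and an oxygen, with the nitrogen and the oxygen bonded to each other. The ring bears two substituents, an ethynyl group and a methyl group. C1 carries the ethynyl group and is bonded to the ring oxygen. C4 carries the methyl group and is bonded to N8. C3 sits between C1 and C4 and carries a hydrogen. The other hydrogens sit on the methyl group and at the tip of the alkyne. The drawn double bonds of the ring run from C1 to C3 and from C4 to N8.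

Now the product side. C1-N8 forms, bridging the two atoms that flank the ring oxygen, and no bond breaks outright. C1-C3 drops to a single bond, C4-N8 drops to a single bond, and C4-C3 rises to a double bond. The result is a bicycle: a three-membered ring of a carbon, an oxygen and a nitrogen, fused to a four-membered ring of three carbons and a nitrogen. The two rings share C1-N8. C1 ends with four different neighbours: the ethynyl carbon, the oxygen, N8 and C3. The alkyne and the methyl group come through untouched, every hydrogen stays on its atom, and neither end of this drawing shows a formal charge.

The second drawing is a pyrrole: a five-membered ring of four carbons and a nitrogen, with a hydrogen on the ring nitrogen. Two neighbouring ring carbons bear substituents: a hydroxy group on the carbon next to the ring nitrogen, and an amino group on the carbon beyond it. That amino-bearing carbon is C2, and the amino nitrogen is N6. Going on round the ring from C2 come C10 and then C7, each with a hydrogen, and C7 is bonded to the ring nitrogen. H6 is one of the hydrogens on N6.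

Here N6-H6 breaks and C10-H6 forms, and H6 travels from N6 across to C10, with C2 between the two. C7-C10 drops to a single bond. C10 ends as a ring methylene carbon with two hydrogens. N6 ends with one hydrogen and a formal minus charge, and C7 ends with a formal plus charge. The ring keeps its five members, and the hydroxy group and the hydrogen on the ring nitrogen sit where they did.

Side by side, the two drawings share a few things. Each starts from a neutral five-membered ring with a nitrogen in it, and each ends with the double bonds of that ring redrawn. The differences are many. The first reaction makes a new ring and leaves its hydrogens in place; the second reaction keeps its ring and moves a hydrogen. The first molecule carries an alkyne and a methyl group, the second a hydroxy and an amino group. The first product is uncharged throughout, and the second shows a plus and a minus on separate atoms.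

For the isoxazole and the aminopyrrole, one or more of the bonds that form or break in the second reaction end at a hydrogen atom, in the first reaction none does; both start from one molecule and end as one; the two are paired because their electronic barriers lie within 5.0 kcal/mol, their heavy atoms within three, they share no molecule and are not of one class.

All barriers here stand at ωB97M-V/def2-TZVP on geometries from B3LYP-D3(BJ)/def2-SVP in the gas phase; each barrier is counted from the minimum at the reactant end of the path. A frequency calculation at B3LYP-D3(BJ)/def2-SVP gives the zero-point and thermal terms; the temperature is 298.15 K.

From electronic energy to free energy, the first reaction's barrier in kcal/mol reads 97.0 (electronic energy), 93.5 (zero-point energy added), 93.8 (enthalpy), 93.1 (free energy, harmonic, 1 atm), 93.2 (free energy, low modes after Grimme, 1 M). The second reaction's barrier in kcal/mol: electronic energy 98.5; with zero-point energy 93.3; enthalpy 93.2; free energy (harmonic, 1 atm) 93.3; free energy (low modes after Grimme, 1 M) 93.3.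

A move of the standard state from 1 atm to 1 M changes neither free-energy barrier: one species goes in and one saddle point comes out in each reaction. Apart from the standard state, the last step moves the first reaction's barrier by +0.1 and the second's by 0.0 kcal/mol: the low modes' treatment after Grimme.

In electronic energy the second reaction's barrier is the higher by 1.5 kcal/mol; in free energy (low modes after Grimme, 1 M) the two lie within 1.0 kcal/mol of each other: the gap has closed to within that mark. Step by step, the first reaction's barrier less the second's changes by +1.7 with zero-point energy, by +0.4 on the way to enthalpy, by -0.8 on the way to free energy and by +0.1 kcal/mol in the last step: together +1.4 kcal/mol, from -1.5 kcal/mol in electronic energy to -0.1 kcal/mol in free energy (low modes after Grimme, 1 M); a plus raises the first reaction's barrier against the second's. No other step moves the gap as far as zero-point energy does; that step leads in 74 of every 100 pairs of this kind (a hydrogen at the changing bonds in one reaction alone; both from one molecule to one) chosen as this one is, computed alike, in which one step leads at all; zero-point energy and the step to free energy pull against each other. With zero-point energy the second reaction's barrier changes by -5.2 and the first reaction's by -3.5 kcal/mol: the lower step is the second reaction's.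

In the drawing of the aminopyrrole, N6-H6 breaks on the amino group that hangs from C2, the ring carbon next to C10. The drawings show five bonds to hydrogen at the start of the first reaction and six at the start of the second. The first reaction has five modes above 2,500 cm-1 in the reactant and five at the saddle point; the second has six and five; in both the first count equals the number of bonds to hydrogen atoms; the second reaction has one such mode fewer at its saddle point and one bond to hydrogen that breaks, N6-H6; the first reaction has none fewer and none that breaks. Of the two zero-point steps the modes above 2,500 cm-1 give 0.0 in the first reaction and -5.5 kcal/mol in the second, the lower in the second reaction; all other modes together give -3.5 in the first and +0.3 kcal/mol in the second. The zero-point step is the lower where a hydrogen is among the atoms whose bonds form or break, as in 79 of 100 pairs of this kind; here every pair of the kind is counted, whichever step leads, and only the two zero-point steps are compared. The modes above 2,500 cm-1 are the stretches of the bonds to hydrogen; in the second reaction the hydrogen whose bond breaks has no such stretch at the saddle point, and that stretch's zero-point energy comes off the barrier; the modes above 2,500 cm-1 put 5.5 kcal/mol between the two zero-point steps, and all other modes together close 3.8 kcal/mol of that gap again.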